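On both sides of the step the fused core of benzene and pyranone rings stays as drawn, together with the amide on the pyranone ring and the tetrazole which that amide carries: `c1(=O)cc(oc2c1c[c:7](cc2)[C:3]([NH:5][c:2]1[nH:1]nnn1)=[O:6])C(Nc1nnn[nH]1)=O`. No bond forms or breaks: this is a turn around the bond from carbon to nitrogen in an N-aryl amide. The amide in question hangs from C7 of the benzene ring through its carbonyl carbon C3, and the bond that turns is C3-N5. On the carbon end of that bond sit O6 and C7; on the nitrogen end sit H5 and C2, the carbon of a second tetrazole ring, whose neighbouring ring nitrogen bears H1. The origin of the energies and geometries is OrbMol v2, which is a neural network potential. The drawing leaves several matters open. Which groups change sides of the carbonyl, and does the tetrazole on N5 go along with the turn? Does N5 hold its three bonds in one plane at the top, or does it fold? Does the bond C3-N5 stretch on the way up? How far does H1 stand from O6 at each of the three points? How much energy does the top cost, and does the end sit above the start? The potential aims to copy ωB97M-V in def2-TZVPD. C2 and H5 trade places: C2 is on the side of O6 before the turn, H5 after the turn. The dihedral angle O6-C3-N5-H5 moves from about -175° through 76° in the transition structure to about 0°. The group joined through N5-C2 turns as well, and the torsion angle O6-C3-N5-C2 is about 0° before the turn, -58° at the saddle point and about -150° after the turn. C3-N5 runs from 1.37 Å through 1.46 Å at the transition state to 1.40 Å. The total of the bond angles around N5 goes from 360° before the turn to about 340° at the transition state and to 352° after the turn. At the saddle point both groups on N5 lean toward O6, one on each face of the carbonyl plane. Just one of the two paths over the top was followed. At the saddle point the distance H1···O6 is 4.5 Å; it is 2.2 Å before the turn and 5.0 Å after the turn. C3-O6 runs from 1.22 Å before the turn to 1.20 Å in the transition state and to 1.21 Å after the turn. C3-C7 moves from 1.49 Å before the turn to 1.48 Å at the saddle and to 1.49 Å after the turn. Barriers start from the first minimum, as gas-phase electronic energy, if nothing else is said. The turn passes over a 19.5 kcal/mol barrier in electronic energy. A single starting conformer underlies the barrier. The step ends 8.7 kcal/mol above its start in electronic energy. From that end point the molecule faces a barrier of 10.8 kcal/mol in electronic energy for the way back. Thermal corrections give a free energy barrier of 18.6 kcal/mol at 298 K (Grimme's treatment of low modes), and in free energy at 298 K the end lies at 8.2 kcal/mol against the start.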